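I start with the ester as drawn, `CCC[C@H:1]([CH3:9])[O:6][C:4](C)=[O:2]`. C1 is a stereocentre. It carries a propyl chain, the methyl carbon C9, one hydrogen and the ester oxygen O6. O6 is tied to the carbonyl carbon C4, and C4 bears a methyl group and the carbonyl oxygen O2. H9 is one of the hydrogens on C9.

Now the products: `[CH2:9]=[CH:1]CCC` and `C[C:4](=[O:6])[OH:2]`. An alkene and an acid. I go through the bonds. H9-C9 breaks. C1-O6 breaks. H9-O2 forms. That is one new bond against two broken ones. C9-C1 rises to a double bond. O6-C4 rises to a double bond, and C4-O2 drops to a single bond. I trace the loop: C1, C9, H9, O2, C4, O6, and back to C1. The reacting atoms form a ring of six atoms at the transition state. One molecule goes in, two come out.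

How high is the saddle point? And counted from where, and at which level? I fix the convention before anything else: unless something else is named, an energy here is an electronic energy at ωB97M-V/def2-TZVP on geometries from B3LYP-D3(BJ)/def2-SVP in the gas phase, and a barrier is counted from the reactant at its lowest located minimum.

With that fixed, the calculation finds a barrier in electronic energy above the reactant at its lowest located minimum at ωB97M-V/def2-TZVP//B3LYP-D3(BJ)/def2-SVP in the gas phase that comes to 49.9 kcal/mol.

Next, the starting point of the count. The path that leads back from the saddle point ends in a minimum of its own. From that zero I get a barrier in electronic energy above the minimum at the reactant end of the path at ωB97M-V/def2-TZVP//B3LYP-D3(BJ)/def2-SVP in the gas phase that comes to 47.4 kcal/mol. Same saddle point, another number.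

Next, the level. I keep the geometries and change only the energy on them. Side by side, the barrier in electronic energy above the reactant at its lowest located minimum in the gas phase, always with the saddle point and the minima on both sides as optimised at B3LYP-D3(BJ)/def2-SVP, comes to 46.4 kcal/mol at B3LYP-D3(BJ)/def2-SVP, 46.9 kcal/mol at PBE0-D3(BJ)/def2-TZVP, 49.4 kcal/mol at ωB97X-D/6-311+G(d,p), 49.8 kcal/mol at ωB97X-D/def2-TZVP and 49.9 kcal/mol at ωB97M-V/def2-TZVP.

What is each shift against the geometry's own level? I take them one at a time. Going from B3LYP-D3(BJ)/def2-SVP to PBE0-D3(BJ)/def2-TZVP//B3LYP-D3(BJ)/def2-SVP, in electronic energy in the gas phase, moves the barrier, counted from the reactant at its lowest located minimum, by 0.6 kcal/mol, which counts as about the same. Going from B3LYP-D3(BJ)/def2-SVP to ωB97X-D/6-311+G(d,p)//B3LYP-D3(BJ)/def2-SVP, in electronic energy in the gas phase, raises the barrier, counted from the reactant at its lowest located minimum, by 3.1 kcal/mol. Going from B3LYP-D3(BJ)/def2-SVP to ωB97X-D/def2-TZVP//B3LYP-D3(BJ)/def2-SVP, in electronic energy in the gas phase, raises the barrier, counted from the reactant at its lowest located minimum, by 3.5 kcal/mol.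

Finally the surroundings. What does a continuum around the molecule do to the climb? I take the four cases one at a time. Going from the gas phase to a conductor-like polarizable continuum model of toluene at B3LYP-D3(BJ)/def2-SVP, in electronic energy, moves the barrier, counted from the reactant at its lowest located minimum, by 0.4 kcal/mol, which counts as about the same. Going from the gas phase to the SMD (solvation model based on density) continuum model of toluene at B3LYP-D3(BJ)/def2-SVP, in electronic energy, moves the barrier, counted from the reactant at its lowest located minimum, by 0.3 kcal/mol, which counts as about the same. Going from the gas phase to a conductor-like polarizable continuum model of acetonitrile at B3LYP-D3(BJ)/def2-SVP, in electronic energy, moves the barrier, counted from the reactant at its lowest located minimum, by 0.6 kcal/mol, which counts as about the same. Going from the gas phase to the SMD (solvation model based on density) continuum model of acetonitrile at B3LYP-D3(BJ)/def2-SVP, in electronic energy, moves the barrier, counted from the reactant at its lowest located minimum, by 0.5 kcal/mol, which counts as about the same.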